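`C[SiH2:9][CH2:3]/[CH:4]=[CH:2]/C(F)F>>C[SiH2:9][C@@H:2](C(F)F)[CH:4]=[CH2:3]`

`C[SiH2:9][CH2:3]/[CH:4]=[CH:2]/c1ccc(F)cc1>>C[SiH2:9][C@H:2](c1ccc(F)cc1)[CH:4]=[CH2:3]`

Each of the two reactions drawn here, read from left to right, is a 1,3-silyl shift of an allylsilane.

The difluoromethyl member and the 4-fluorophenyl member share the same core: a silicon atom, Si9, carrying one methyl group and two hydrogens, and bonded to the methylene carbon C3. C3 is joined to C4, and C4 is double-bonded to C2, with the alkene drawn trans. The bond changes are the same in both reactions: the Si9-C2 bond forms and the Si9-C3 bond breaks. In the same step, C3-C4 rises to a double bond and C4-C2 drops to a single bond. The one group that differs sits directly on C2, the carbon that takes on silicon. In the difluoromethyl member, C2 carries a carbon with two fluorines and one hydrogen. In the 4-fluorophenyl member, C2 carries a benzene ring. That ring has six carbons, and its fluorine stands opposite the point of attachment. In each product, C2 is a stereocentre holding Si9, one hydrogen, the varied group and a vinyl group made up of C4 and C3. The methylene end, C3, no longer has silicon on it. Silicon keeps its methyl group and two hydrogens.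

A barrier means, for both members, the height above the reactant at its lowest located minimum; every barrier below is an electronic energy at B3LYP-D3(BJ)/def2-SVP; two barriers that lie 1.0 kcal/mol or less apart count as too close to call; no structure is optimised anew in the solvent model: the geometries are the gas-phase ones.

In the gas phase one finds a barrier of 50.8 kcal/mol for the difluoromethyl member and of 47.9 kcal/mol for the 4-fluorophenyl member; the 4-fluorophenyl member's is the lower by 2.9 kcal/mol.

In a conductor-like polarizable continuum model of acetonitrile, the difluoromethyl member has a barrier of 49.8 kcal/mol and the 4-fluorophenyl member one of 46.8 kcal/mol: the two lie 3.0 kcal/mol apart, and the 4-fluorophenyl member has the lower barrier.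

Going from the gas phase to the conductor-like model of acetonitrile, the barrier of the difluoromethyl member moves by -1.0 kcal/mol, that of the 4-fluorophenyl member by -1.1 kcal/mol: the gap (the 4-fluorophenyl member's barrier less the difluoromethyl member's) goes from -2.9 kcal/mol to -3.0 kcal/mol and so moves by 0.1 kcal/mol.

Across 257 counted pairs of 198 reactions in this class, 1.1 kcal/mol is the median size of a barrier's move and 0.3 kcal/mol that of a gap's; eight of ten gaps move by 0.9 kcal/mol or less; counted over the 166 pairs whose gap is called in the gas phase: the same order in the conductor-like model of acetonitrile in 160, the other order in none, too close to call in 6; this pair is among those counted.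

When a further pair of the class is taken up, the gap in the conductor-like model of acetonitrile is estimated as the gap in the gas phase, plus or minus 0.9 kcal/mol in eight cases of ten; a single barrier is another matter: its median move, 1.1 kcal/mol, is at least twice the gap's, 0.3 kcal/mol; these numbers are on the change of medium alone, not on how true the continuum model is.

The gap of this pair moves by 0.1 kcal/mol, which lies within the 0.9 kcal/mol that covers eight cases of ten; the pair's order holds: the 4-fluorophenyl member has the lower barrier in the gas phase and in the conductor-like model of acetonitrile.

How often such an estimate holds was counted on some computed cases of the class; for further cases it may hold less often.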